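`[CH3:6][OH:8].FC(F)[C:2](c1cccc(C(F)(F)F)c1)=[O:9]`

Note to self, on the step where a one-carbon alcohol hands two hydrogens to a ketone. Reading the partners as drawn: C2 is the carbonyl carbon of the ketone, O9 is double-bonded to it, and C2 carries a difluoromethyl group on one side and a phenyl ring on the other. That ring has a trifluoromethyl group in the meta position relative to C2. In the other partner, C6 carries three hydrogens, H6 among them, and a single bond to O8, and O8 carries H8. The full equation is `[CH3:6][OH:8].FC(F)[C:2](c1cccc(C(F)(F)F)c1)=[O:9]>>[CH2:6]=[O:8].FC(F)[C@H:2](c1cccc(C(F)(F)F)c1)[OH:9]`. Neither partner has a formal charge, and nothing else is drawn: no metal, no base, no third molecule.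

Now follow the labels. The partner with C6 ends as formaldehyde, `[CH2:6]=[O:8]`, and the ketone ends as the alcohol `[OH:9][C@@H:2](c1cccc(C(F)(F)F)c1)C(F)F`. H6 starts on carbon and ends on carbon, so H6-C6 breaks and H6-C2 forms. H8 starts on oxygen and ends on oxygen, so O8-H8 breaks and H8-O9 forms. That makes two bonds forming and two breaking, all four of them bonds to hydrogen. Among the heavy atoms, C6-O8 rises to a double bond and C2-O9 drops to a single bond. C2 and C6 have no bond between them at either end of the equation. C2 goes from three neighbours to four: H6, O9, the difluoromethyl carbon and the ring carbon. These four differ, so C2 is a stereocentre in the alcohol, and the drawing gives one configuration. C6 keeps its other two hydrogens. The five fluorines and the phenyl ring take part in none of the bond changes.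

Each number in a solvent rests on single points at the gas-phase geometries, in electronic energy at B3LYP-D3(BJ)/def2-SVP, and is set against the gas phase; the barrier is counted from the complex of the two partners; up to 0.5 kcal/mol counts as about the same. For this step the calculation gives a barrier of 32.5 kcal/mol in the gas phase. In the conductor-like model acetonitrile lowers the barrier by 0.9 kcal/mol and toluene lowers it by 0.5 kcal/mol: the second counts as about the same as in the gas phase. In SMD acetonitrile lowers the barrier by 1.6 kcal/mol and toluene lowers it by 0.6 kcal/mol. The two continuum models part most for acetonitrile: SMD gives a barrier 0.7 kcal/mol lower than the conductor-like model. By charge is meant the IAO charge. The named atoms as drawn are C2 and O9 of the carbonyl group, C6 and O8 of the other partner, and the hydrogens H8 and H6; at them H6-C2 and H8-O9 form, H6-C6 and O8-H8 break, C6-O8 rises to a double bond and C2-O9 drops to a single bond. The named atoms bear 0.28 e less charge, whatever its sign, at the transition state than at the reactant end of the path. Take 100 steps computed alike whose named atoms bear over 0.10 e less charge, signs aside, at the transition state: acetonitrile in the conductor-like model lowers the barrier in 31 of them, leaves it about the same in 35 and raises it in 34; this step is among the 31 with the lower barrier; in SMD acetonitrile lowers this step's barrier.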